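Let us read the two molecules as they are drawn, and leave everything else aside for a moment. The molecule on the left, `CC(C(C)C)=[C:7]=[O:3]`, has C7 as its central carbon. C7 is doubly bonded to O3 on one side, and on the other side to a carbon that carries a methyl group and an isopropyl group. The molecule on the right, `CO[C:8](C)=[C:9]=O`, has C9 as its central carbon, with a doubly bonded oxygen of its own, and C9 is doubly bonded to C8. You can see that C8 carries a methoxy group and a methyl group.

Now the right-hand side of the arrow. The product, `CO[C@@]1(C)C(=O)O/C1=C(/C)C(C)C`, holds a four-membered ring. With labels it reads `CO[C@:8]1(C)/[C:7](=C(\C)C(C)C)[O:3][C:9]1=O`: C8 is joined to C7 and to C9, and O3 links C7 to C9. C8 has kept its methoxy group and its methyl group. C7 keeps its double bond to the carbon with the methyl and isopropyl groups, and that bond now stands outside the ring. C9 has kept its own oxygen as a carbonyl group.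

What has to change, then? Two bonds form, the new C8-C7 bond and the new C9-O3 bond. C8-C9 drops to a single bond, and C7-O3 drops to a single bond.

As drawn, from left to right, this step is a [2+2] cycloaddition of two ketenes to a 4-alkylidene beta-lactone (the diketene type).

That leaves two things open. Where on the path does the transition state lie? And do the two new bonds change together, or one after the other? You need two conventions to follow them. Energies are given in electronic energy at B3LYP-D3(BJ)/def2-SVP in the gas phase, unless something else is named, and a barrier is counted from the complex of the two partners. The charges are IAO charges and the bond orders are of Wiberg's kind, in the IAO basis.

Start with the top of the climb: where does it lie? The transition state lies at 29% of the stretch of the path in which the bonds change. Judged by how far the bond changes have come, the transition state is early. Look at the two new bonds at that spot, with their lengths and bond orders side by side, and keep an eye on the energy as well. 29% into the stretch of the path in which the bonds change, the electronic energy at B3LYP-D3(BJ)/def2-SVP in the gas phase stands at 19.8 kcal/mol above the complex of the two partners; C8-C7 is 2.11 Å long (bond order 0.31), C9-O3 is 2.23 Å long (0.16).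

How high is that summit? The climb comes out as a 19.8 kcal/mol barrier in electronic energy above the complex of the two partners at B3LYP-D3(BJ)/def2-SVP in the gas phase. Beside it stands a 20.5 kcal/mol barrier in electronic energy above the complex of the two partners at ωB97M-V/def2-TZVP//B3LYP-D3(BJ)/def2-SVP in the gas phase.

Now go back to the two new bonds. Which of them has come further at the transition state? C8-C7 is further along than C9-O3 at the transition state. And over the whole stretch? Along the path C9-O3 lags behind C8-C7. You can put a place on the path to each of them: C8-C7 reaches half of its change at 39% of the stretch of the path in which the bonds change, and C9-O3 reaches half of its change at 56% of that stretch. How many stages does the path have? The path runs in one stage.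

Next, go on past the summit and look at the same two bonds again. Where does the energy stand by then, and how long are they?

74% into the stretch of the path in which the bonds change, the electronic energy at B3LYP-D3(BJ)/def2-SVP in the gas phase stands at 11.2 kcal/mol below the complex of the two partners; C8-C7 is 1.62 Å long (bond order 0.85), C9-O3 is 1.59 Å long (0.75). At 74% of that stretch the path is not yet at its end: the energy there lies 25.1 kcal/mol above the minimum at the product end of the path. The step has a -36.3 kcal/mol reaction energy in electronic energy between the minima at the two ends of the path at B3LYP-D3(BJ)/def2-SVP in the gas phase.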